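`N[C@:2]1([CH2:5]O)[C:1](=O)[CH2:9]1`

An amino group and a hydroxymethyl group share C2 of a cyclopropanone, and the ring is closed by the carbonyl carbon C1 and the methylene carbon C9: `N[C@:2]1([CH2:5]O)[C:1](=O)[CH2:9]1>>N[C:2]([C:1](=O)[CH2:5]O)=[CH2:9]`. This step is classed by the bonds that change in it: a carbon-carbon bond forms, two carbon-carbon bonds break and a carbon-carbon single bond becomes a double bond; the other members are steps that start from one molecule, taken from two public data sets and computed anew, that share this pattern. The class takes in which changing bonds share an atom and leaves out all else in a structure; in size the members go up to 10 non-hydrogen atoms. All four reacting atoms are carbon. C2 carries no hydrogen: its four single bonds run to the amino nitrogen, C1, C5 and C9. C1 bears the carbonyl oxygen, C9 two hydrogens, and C5 two hydrogens and the hydroxyl group. C5 is the one reacting atom outside the three-membered ring. The side-chain carbon C5 changes its partner: C2-C5 breaks and C5-C1 forms. C9-C1 breaks, which opens the three-membered ring. C2-C9 rises to a double bond. At the saddle point the reacting atoms C1, C2, C5 and C9 form a ring of four atoms. The product is an open chain: the new double bond makes C9 a terminal methylene on C2, which now bears the amino group and C1, and the new C5-C1 bond places the ketone carbon C1 between C2 and the hydroxyl-bearing C5. In this class one molecule passes through the saddle point; its barriers here are measured from the minimum at the reactant end of the path, at B3LYP-D3(BJ)/def2-SVP, gas phase, on that level's own geometries and harmonic frequencies. To the electronic barrier is added the change in zero-point energy, the energy that a molecule's vibrations keep even at absolute zero. For this step the calculation gives 43.1 kcal/mol in electronic energy and 41.5 kcal/mol with zero-point energy: its correction is -1.6 kcal/mol. 406 of this class's steps give a median correction of -2.8 kcal/mol; their middle four fifths span -3.8 kcal/mol to -2.0 kcal/mol; the step told here lies over that range. With 2.8 kcal/mol taken off, the electronic barrier met the barrier with zero-point energy within 1.0 kcal/mol in at least four of five counted steps; the same serves for a further step of the class. What the median correction gives here, 40.3 kcal/mol, misses the computed 41.5 kcal/mol by 1.2 kcal/mol: outside the margin.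

How often such an estimate holds was counted on some computed cases of the class; for further cases it may hold less often.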